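Notes for later. Start at the reactant end of the path, with the two partners still unjoined; the whole change as drawn is `c1ccc([N+:3](=[CH2:5])[O-:4])cc1.CC[C:7]#[C:8]C>>CC[C:7]1=[C:8](C)[O:4][N:3](c2ccccc2)[CH2:5]1`. On the left, N3 carries the phenyl ring, a double bond to the methylene carbon C5 and a single bond to O4. N3 has the formal positive charge and O4 the formal negative one. The other partner is an alkyne with both ends substituted: C7 and C8 are joined by a triple bond, C7 carries the ethyl group, C8 carries the methyl group, and neither holds a hydrogen. On the right, O4 is bonded to C8 and C5 to C7, so a ring closes. O4, N3, C5, C7 and C8 make a ring of five atoms, with the phenyl ring still on N3, the ethyl group on C7 and the methyl group on C8. C5 keeps its two hydrogens.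

As drawn, from left to right, this step is a 1,3-dipolar cycloaddition of a nitrone to an alkyne.

Bookkeeping for the bonds, read off the drawing. Two bonds form, C5-C7 and O4-C8. C5-N3 drops to a single bond. C7-C8 is triple on the left and double on the right. N3-O4 is drawn single on both sides. The drawing gives connectivity and formal charges; heights and distances along the path have to come from the calculation.

Conventions, to be written down once: the level is B3LYP-D3(BJ)/def2-SVP in the gas phase, the energies are given in electronic energy and a barrier is counted from the complex of the two partners, unless something else is named. Also, by bond order is meant the Wiberg bond order in the IAO basis.

How far apart are C5 and C7, and O4 and C8, on the way up? At 23% of the stretch of the path in which the bonds change, the electronic energy at B3LYP-D3(BJ)/def2-SVP in the gas phase is 13.6 kcal/mol above the complex of the two partners, with C5-C7 at 2.39 Å (bond order 0.16), O4-C8 at 2.39 Å (0.13).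

Where does the transition state lie? The transition state lies at 38% of the stretch of the path in which the bonds change.

How far have the bond changes come there? Judged by how far the bond changes have come at the transition state, 29% on average (under 40% early, over 60% late), the transition state is early; the per cent of the stretch says where it lies on the way, which is another measure.

How high is the transition state? In the calculation the climb comes out as a 15.5 kcal/mol barrier above the complex of the two partners, in electronic energy at B3LYP-D3(BJ)/def2-SVP in the gas phase. The second figure to keep beside it is an 18.6 kcal/mol barrier above the complex of the two partners, in electronic energy at ωB97M-V/def2-TZVP//B3LYP-D3(BJ)/def2-SVP in the gas phase.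

Along the path the bonds change in one stage.

Now the other side of the top, with the same four atoms in view: C5, C7, O4 and C8.

At 50% of the stretch of the path in which the bonds change, the electronic energy at B3LYP-D3(BJ)/def2-SVP in the gas phase is 13.2 kcal/mol above the complex of the two partners, with C5-C7 at 2.00 Å (bond order 0.53), O4-C8 at 2.11 Å (0.39). The path goes on beyond the point at 50% of that stretch: the energy there is still 55.9 kcal/mol above the minimum at the product end of the path. For the whole step, the calculation gives a reaction energy of -42.7 kcal/mol between the minima at the two ends of the path, in electronic energy at B3LYP-D3(BJ)/def2-SVP in the gas phase.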